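I read the drawing: `[H]/N=[CH:5]\[CH:2]=C.C=[CH:7][N:4](C)O>>[H]/N=[CH:5]\[N:4](C)O.C=[CH:2][CH:7]=C`. C5 is an imine carbon, and it carries C2, the inner carbon of a vinyl group. N4 carries a methyl group and a hydroxyl group. It sits on C7, the inner carbon of a second vinyl group. Now I name the changes. C5-C2 breaks. N4-C7 breaks. C7-C2 forms. N4-C5 forms. That is two bonds lost and two made, and the reacting atoms form a ring of four atoms at the transition state.

What would someone expect from these structures alone? The forecaster reasoned that N4 would be a competent nucleophile and that C5 would be the electrophilic carbon. It expected N4-C5 to change before C7-C2. The forecaster argued that C7 would close onto C2 only as N4-C5 tightened. It concluded that the path would show two recognizable stages. The forecaster thought that both frameworks would need considerable distortion, and that the polar pairing would temper that cost. It guessed a value for the barrier on those grounds. The forecaster reasoned that the gain from the conjugated diene would pull the transition state away from the late side, and that the barrier would keep it near the middle. It concluded that the transition state would be central.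

Two conventions come next. What follows is electronic energy at B3LYP-D3(BJ)/def2-SVP in the gas phase wherever nothing else is named, with each barrier counted from the complex of the two partners. Bond orders are Wiberg bond orders in the IAO basis.

I walk the path from the reactant end to the product end. Where does the transition state lie? The transition state lies at 48% of the stretch of the path in which the bonds change. At that point I check C5-C2 and N4-C5 against C7-C2 and N4-C7: at 48% of the stretch of the path in which the bonds change the electronic energy at B3LYP-D3(BJ)/def2-SVP in the gas phase is 89.5 kcal/mol above the complex of the two partners, with C7-C2 at 2.16 Å (bond order 0.31), N4-C5 at 1.55 Å (0.79), C5-C2 at 2.18 Å (0.30), N4-C7 at 1.47 Å (0.93). At the transition state, N4-C5 is further along than C7-C2. C5-C2 and N4-C5 are about equally far along at the transition state. On its position: the blind forecast that the transition state would be central holds: the four forming and breaking bonds have made 47% of their change in bond order at the transition state, on average: by that measure (under 40% early, over 60% late) it is central; where it lies on the way, in per cent of the stretch, is another measure.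

I settle the height now. How high is the barrier? The calculation gives a barrier in electronic energy above the complex of the two partners at ωB97M-V/def2-TZVP//B3LYP-D3(BJ)/def2-SVP in the gas phase that comes to 91.2 kcal/mol. Beside it stands a barrier in electronic energy above the complex of the two partners at B3LYP-D3(BJ)/def2-SVP in the gas phase that comes to 89.5 kcal/mol. The blind forecast of 42.0 kcal/mol for the barrier in electronic energy above the complex of the two partners at B3LYP-D3(BJ)/def2-SVP in the gas phase lies 47.5 kcal/mol under the calculated value.

Do these bonds change together or one after the other? The blind forecast that N4-C5 would change before C7-C2 along the path holds: along the path C7-C2 lags behind N4-C5. N4-C5 is half changed at 32% of the stretch of the path in which the bonds change, and C7-C2 is half changed at 58% of that stretch. The two breaking bonds are C5-C2 and N4-C7: along the path C5-C2 changes before N4-C7. As for the shape of the path, the blind forecast that the path would run in two stages does not hold: the path runs in one stage.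

I check N4-C7 and C5-C2 once more: at 99% of the stretch of the path in which the bonds change the electronic energy at B3LYP-D3(BJ)/def2-SVP in the gas phase is 24.5 kcal/mol above the complex of the two partners, with C7-C2 at 1.49 Å (bond order 1.06), N4-C5 at 1.39 Å (1.08), C5-C2 at 2.70 Å (0.01), N4-C7 at 2.12 Å (0.14). At 99% of that stretch the path is not yet at its end: the energy there lies 31.1 kcal/mol above the minimum at the product end of the path. The calculation has a reaction energy in electronic energy between the minima at the two ends of the path at B3LYP-D3(BJ)/def2-SVP in the gas phase that comes to -6.6 kcal/mol.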